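What could be seen before any number existed? The forecaster had the drawn reaction `C[C@@H:7]([CH:5]=O)[CH2:6][O:1]N>>C[CH:7]=[CH2:6].N[O:1][CH:5]=O`, the list of bonds that change, and the method to be used. It had no geometry of the saddle point and no energy. What has to be known, then, is how high the barrier stands, how long the two breaking bonds are at the saddle point, and what kind of transition state this is.

The structures themselves say this. In the reactant `C[C@@H:7]([CH:5]=O)[CH2:6][O:1]N`, C7 carries a methyl group, the formyl carbon C5 and the methylene carbon C6, and C6 is bonded to the oxygen O1, which bears an amino group. In the products `[CH2:6]=[CH:7]C` and `N[O:1][CH:5]=O`, C5 sits on O1. So C5-O1 forms, C7-C5 breaks and C6-O1 breaks, while C7-C6 rises to a double bond. The four reacting atoms make up a ring of four atoms at the transition state.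

The forecaster reasoned that a cyclic arrangement this tight would be costly for a migrating group. It thought that the carbonyl group on C5 would give some relief by spreading out the developing charge. The amino group on O1 was expected to make that oxygen a better leaving group and to feed the forming bond. The methyl group on C7 should, in the forecaster's view, help the emerging double bond slightly. The forecaster concluded that the barrier would stay above what pericyclic reactions usually show. The forecaster judged the two sides to be close in energy, so it expected a central transition state. Both breaking bonds should then be stretched beyond their normal lengths, and the forecaster guessed that C7-C5 would be the more stretched of the two.

The energies are electronic energies at B3LYP-D3/TZVP in the gas phase, each side as the set optimised it, each molecule on its own: the energies and the saddle point come from the RGD1 data set, which assigned the saddle point to this reaction with a trained classifier and reports no path followed from it at a DFT level. Ours are the bond orders (Wiberg, IAO basis) and the IAO charges, at B3LYP-D3(BJ)/def2-SVP on the set's geometries.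

How long are the bonds of the ring at the saddle point? The optimised structure has C7-C5 at 1.87 Å at the transition state. On this carbon-carbon distance, the forecast of 2.10 Å for C7-C5 was 0.23 Å too long. What about the bond to oxygen on the other side of the ring? Here the geometry shows C6-O1 at 1.96 Å. The forecast of 2.00 Å for C6-O1 was 0.04 Å too long, which counts as a hit. The guess that C7-C5 would be the more stretched of the two breaking bonds did not hold. The forming bond completes the ring with C5-O1 at 1.66 Å.

Lengths alone do not tell how much bonding is left. The bond orders speak to that: the bond order of C6-O1 at the transition state, 0.37, is smaller than that of C7-C5, 0.52. The forming bond shows a bond order of 0.60 for C5-O1 at the transition state, and the bond that becomes the double bond of propene shows a bond order of 1.32 for C7-C6.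

How far has each bond come between the reactant picture and the product picture? As shares of the change: C5-O1 has made 53% of its change in bond order at the transition state, and C7-C5 has made 47% of its change in bond order. For the third bond, C6-O1 has made 62% of its change in bond order. On average the three forming and breaking bonds stand at 54% of their change in bond order. That brings up the character of the transition state: the blind forecast that the transition state would be central holds: this is a central transition state.

Where do the two sides stand in energy? The calculation finds a reaction energy that comes to 4.1 kcal/mol. The way back has a reverse barrier of 52.5 kcal/mol above the separate products. What remains is the height in the forward direction, which comes out as a barrier of 56.5 kcal/mol above the reactant. Set beside this value, the blind forecast of 55.0 kcal/mol for the barrier was 1.5 kcal/mol too low, which counts as a hit.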